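Which bonds change in the step `CS[C:2](=[S:9])[O:8][c:3]1ccc(COC(C)=O)cc1>>CS[C:2]([S:9][c:3]1ccc(COC(C)=O)cc1)=[O:8]`, and what barrier does it have? C3-S9 has to be made and C3-O8 has to be broken. As drawn, from left to right, this step is a 1,3 shift of an aryl group from oxygen to sulfur in O-aryl thiono compounds. The reactant is a dithiocarbonate whose central carbon, C2, carries three atoms: the thione sulfur S9 through a double bond, the oxygen O8 through a single bond, and the sulfur of a methylsulfanyl group through a single bond. O8 links C2 to C3, a carbon of a benzene ring that bears no hydrogen. C3 has two ring carbons as neighbours, and its third bond goes to O8. At the para position to C3, the six-membered ring carries a methylene group, and the oxygen on that methylene carries an acetyl group. In the reactant, S9 is bonded to C2 alone. O8 and S9 are both attached to C2, so the aryl group passes between two atoms of the same carbon. In the product, S9 bridges C2 and C3, and O8 is a carbonyl oxygen bonded to C2 alone. O8-C2 rises to a double bond, and C2-S9 drops to a single bond. C2 now bears the carbonyl oxygen and two singly bonded sulfur atoms. Barriers from the reactant at its lowest located minimum, in electronic energy, in the gas phase, on geometries optimised at B3LYP-D3(BJ)/def2-SVP. At B3LYP-D3(BJ)/def2-SVP this step's barrier is 40.0 kcal/mol, at ωB97M-V/def2-TZVP 41.4 kcal/mol: a move by +1.4 kcal/mol. The moves of 253 steps computed alike in its class have the median +1.6 kcal/mol; the middle eight tenths reach from +1.0 kcal/mol to +2.2 kcal/mol: this step lies inside that span. The class's median added to the barrier at B3LYP-D3(BJ)/def2-SVP estimates the barrier at ωB97M-V/def2-TZVP for a next step computed alike, 0.6 kcal/mol being the allowance: for eight of ten or more of the counted steps the allowance was enough. If nothing is added, this step's barrier at B3LYP-D3(BJ)/def2-SVP is 1.4 kcal/mol off the one at ωB97M-V/def2-TZVP; the sum with the median, 41.6 kcal/mol, is 0.2 kcal/mol off, within the allowance. This step is itself among the 253 steps counted.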